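Here is what the forecaster could see, and you can see it too: `c1nccc(c1)-c1ccc2nc(ncc2c1)Nc1ccc(C[N:1](CCC[CH2:8][Br:5])CCN(C)C)cc1>>c1cnccc1-c1ccc2nc(Nc3ccc(C[N+:1]4([CH2:8]CCC4)CCN(C)C)cc3)ncc2c1.[Br-:5]`. It could see no number from the calculation. It was told that N1-C8 forms and C8-Br5 breaks. The drawing shows a cyclisation in which an amine expels bromide from its own chain. Count the product's ring and you get five members, with the formal positive charge on its nitrogen; bromide is the second product.

How high should the barrier be? The forecaster reasoned that in the gas phase a neutral molecule would have to separate into an ammonium cation and a bromide anion. It expected that cost to weigh on the barrier. Several features should help: a chain held near C8, a fairly nucleophilic N1, a polarisable framework to stabilise the positive charge, and bromide as a good leaving group. Against that, the forecaster argued that the tether would prevent a perfectly linear attack.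

And what should the two changing bonds look like at the transition state? The forecaster reasoned that charge separation would be costly in the gas phase. It expected the bromide to be pulled well away before the system gained enough ionic stabilisation, so C8-Br5 should stretch strongly. The forecaster expected N1-C8 to be fairly advanced, though clearly longer than in the product. The ring constraint around N1 should keep that distance from closing further.

Now you can open the calculation. Behind both geometries and energies stands OrbMol v2, which is a neural network potential. Counting starts at the starting minimum, in gas-phase electronic energy.

So how high is the climb? The reactant faces a 24.6 kcal/mol barrier. The blind forecast of 24.0 kcal/mol for the barrier ended up 0.6 kcal/mol too low. The step as a whole comes with a 4.1 kcal/mol reaction energy, from one end of the path to the other, the products staying together as an ion pair. A single starting conformer lies behind the barrier.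

Now the bonds, and you should take the breaking one next. GFN2-xTB supplied the bond orders, of Wiberg's kind. The computation gives C8-Br5 with a bond order of 0.53 in the transition state. The reactant has C8-Br5 at 1.96 Å at the reactant end, and the saddle point shows C8-Br5 measuring 2.53 Å at the saddle. The forecast of 2.62 Å for C8-Br5 was 0.09 Å too long.

What about the forming bond? Next comes N1-C8 with a bond order of 0.34. The product has N1-C8 of length 1.52 Å at the end of the path, and the saddle point shows N1-C8 measuring 2.02 Å at the saddle. The forecast of 2.08 Å for N1-C8 came out 0.06 Å too long. The potential aims to copy ωB97M-V with def2-TZVPD. The reaction energy is uphill only because nothing solvates the ions in the gas phase: in a polar solvent such a ring closure runs downhill, to the ammonium salt.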